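Bonds to make and break: I read them off `CC(=O)[C:5](C)=[N+:9]=[N-:3].COC(=O)C[C:4]#[C:1]C>>COC(=O)C[C:4]1=[C:1](C)[C@@:5](C)(C(C)=O)[N:9]=[N:3]1`. C5-C1 forms. N3-C4 forms. Those are the two new bonds, and each joins an end of the diazo unit to an end of the alkyne. As drawn, from left to right, this step is a 1,3-dipolar cycloaddition of a diazo compound to an alkyne.

Now the atoms, one by one. C5 is the diazo carbon. It carries a methyl group and an acetyl group. N9 is the middle nitrogen, with the formal plus charge. N3 is the terminal nitrogen, with the formal minus charge. C1 is the alkyne carbon with the methyl group. C4 is the alkyne carbon with the methylene that leads to the methyl ester. C5 pairs with C1. N3 pairs with C4. I commit to that reading of the drawing.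

C5-N9 is drawn double in the diazo compound and drops to a single bond in the product. C1-C4 is drawn triple in the alkyne and double in the product. The product ring holds five atoms: C4, C1, C5, N9 and N3. C5 ends as a ring carbon with four single bonds. Both formal charges are gone in the product. The acetyl group stays on C5, the ester chain stays on C4, and the methyl group stays on C1.

I have the atoms. Now I walk the path from the reactant end toward the product end. Unless something else is named, an energy here is an electronic energy at B3LYP-D3(BJ)/def2-SVP in the gas phase and a barrier is counted from the complex of the two partners. Charges are IAO charges and bond orders are Wiberg bond orders in the IAO basis. The atoms to watch are C5 and C1, then N3 and C4. Once 2% of the stretch of the path in which the bonds change lies behind, the electronic energy at B3LYP-D3(BJ)/def2-SVP in the gas phase has come to 14.2 kcal/mol above the complex of the two partners; C5-C1 measures 2.64 Å (bond order 0.05), N3-C4 measures 2.52 Å (0.06).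

Where does the transition state lie? 35% of the stretch of the path in which the bonds change lies before the transition state. How high does it stand? The step has a barrier of 23.3 kcal/mol at B3LYP-D3(BJ)/def2-SVP in the gas phase, in electronic energy, above the complex of the two partners. Beside it stands a barrier of 24.4 kcal/mol at ωB97M-V/def2-TZVP//B3LYP-D3(BJ)/def2-SVP in the gas phase, in electronic energy, above the complex of the two partners. How far have the forming bonds changed there? At the transition state the two forming bonds stand, on average, at 28% of their change in bond order; under 40% counts as early and over 60% as late, so it is early; the per cent of the stretch measures something else, the place on the way. The path runs in one stage.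

Back to C5-C1 and N3-C4. Once 49% of the stretch of the path in which the bonds change lies behind, the electronic energy at B3LYP-D3(BJ)/def2-SVP in the gas phase has come to 20.1 kcal/mol above the complex of the two partners; C5-C1 measures 2.13 Å (bond order 0.47), N3-C4 measures 2.03 Å (0.50). From the point at 49% of that stretch the energy has 57.7 kcal/mol yet to fall to the minimum at the product end of the path. The calculation gives a -37.6 kcal/mol reaction energy at B3LYP-D3(BJ)/def2-SVP in the gas phase, in electronic energy, between the minima at the two ends of the path.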